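`N#Cc1ccc([C:8]2=[CH:4][CH2:1]O[CH2:5]2)cc1`

Notes to self: one saddle point, three levels.

H1-H5 forms, while H1-C1 and C5-H5 break. Both hydrogens leave the ring of `N#Cc1ccc([C:8]2=[CH:4][CH2:1]O[CH2:5]2)cc1` and end up as one molecule, `[H][H]`. Reading the reactant as drawn: the ring has five members, one of them oxygen. C1 and C5 are the two carbons bonded to that oxygen, and each carries two hydrogens. C4 and C8 share the ring double bond, and C8 also carries the benzene ring with the cyano group, which takes no part in the bond changes.

The rest of the bookkeeping comes from the product `N#Cc1ccc(-[c:8]2[cH:4][cH:1]o[cH:5]2)cc1`. C1-C4 rises to a double bond, C8-C5 rises to a double bond, and C4-C8 drops to a single bond. The oxygen stays in the ring throughout.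

Where the numbers come from matters for this note. The saddle point and the minima on both sides were optimised at B3LYP-D3(BJ)/def2-SVP, and each other level here is a single point on those geometries. Two questions are open. How high is the barrier for losing H1 and H5? And how far does that number differ from one level to the next?

The level is B3LYP-D3(BJ)/def2-SVP in the gas phase and the energies are given in electronic energy, unless something else is named; a barrier is counted from the reactant at its lowest located minimum. Starting with the geometry's own level, the calculation finds a 51.2 kcal/mol barrier in electronic energy above the reactant at its lowest located minimum at B3LYP-D3(BJ)/def2-SVP in the gas phase. For the step as a whole, it has a reaction energy of 13.3 kcal/mol in electronic energy between the separate, relaxed molecules of the two sides at B3LYP-D3(BJ)/def2-SVP in the gas phase.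

Next comes the level that differs from the geometry's own in basis set alone, B3LYP-D3(BJ)/6-31G(d). On the same structures, this step has a 54.5 kcal/mol barrier in electronic energy above the reactant at its lowest located minimum at B3LYP-D3(BJ)/6-31G(d)//B3LYP-D3(BJ)/def2-SVP in the gas phase. The two sides are then set apart by a reaction energy of 14.9 kcal/mol in electronic energy between the separate, relaxed molecules of the two sides at B3LYP-D3(BJ)/6-31G(d)//B3LYP-D3(BJ)/def2-SVP in the gas phase. Now the shift: set against B3LYP-D3(BJ)/def2-SVP, B3LYP-D3(BJ)/6-31G(d)//B3LYP-D3(BJ)/def2-SVP raises the barrier, counted from the reactant at its lowest located minimum, by 3.3 kcal/mol, both in electronic energy in the gas phase.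

The last level has a different functional and a different basis set from the geometry's own. Here the calculation has a 55.6 kcal/mol barrier in electronic energy above the reactant at its lowest located minimum at ωB97X-D/6-311+G(d,p)//B3LYP-D3(BJ)/def2-SVP in the gas phase. Between the two sides stands a reaction energy of 16.3 kcal/mol in electronic energy between the separate, relaxed molecules of the two sides at ωB97X-D/6-311+G(d,p)//B3LYP-D3(BJ)/def2-SVP in the gas phase. For the shift of this barrier, set against B3LYP-D3(BJ)/def2-SVP, ωB97X-D/6-311+G(d,p)//B3LYP-D3(BJ)/def2-SVP raises the barrier, counted from the reactant at its lowest located minimum, by 4.3 kcal/mol, both in electronic energy in the gas phase.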